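The forecaster thought at once of an intramolecular cycloaddition when it saw `NC(=O)/[CH:2]=[CH:6]/COC/[CH:5]=[CH:1]/[CH:4]=[CH2:7]`. Let us put what we can read off the drawing on the board. A butadiene unit runs from C5 through C1 and C4 to the terminal methylene C7. At the other end of the chain sits the double bond C2-C6, with the primary amide group on C2. Between C5 and C6 lies a chain of three atoms: a methylene, an oxygen, a methylene. In the product `NC(=O)[C@H:2]1[CH2:7][CH:4]=[CH:1][C@@H:5]2COC[C@@H:6]21` a six-membered carbocycle shares an edge with a five-membered ring that contains the oxygen. The bonds C7-C2 and C5-C6 form, C4-C1 rises to a double bond, and each of C7-C4, C1-C5 and C2-C6 drops to a single bond.

Now the forecaster's argument on geometry. The forecaster reasoned that the amide group polarizes the empty orbital of the alkene toward the carbon remote from the carbonyl. It reasoned that the bond from the inner diene terminus to that carbon should therefore be the tighter one at the saddle point. The forecaster argued that the tether keeps these two carbons near each other, whereas the open ends would have to swing round to meet. For the height of the climb, the forecaster assumed a typical value for an alkene bearing an amide group. The forecaster thought that the lowest reactant conformer would be extended with the diene s-trans, and that folding it would cost extra energy. It thought that closing the small ring in the cis sense would add a further cost, so the estimate should go up. On position, the forecaster judged that the bonds would be partly made, and it concluded that the saddle point would lie midway along the path.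

We turn to the optimised saddle point, which carries the shape label cis and has the amide carbonyl group s-cis to the double bond C2-C6. At the open ends of the chain it shows a C7-C2 distance of 2.30 Å at the transition state. The forecast of 2.45 Å for C7-C2 was 0.15 Å too long, which counts as a hit. Next to the tether we find a C5-C6 distance of 2.18 Å. On this second contact, the forecast of 2.15 Å for C5-C6 was 0.03 Å too short, which counts as a hit.

For the climb we need a convention: barriers are counted from the reactant at its lowest located minimum; unless something else is named they are given in electronic energy, in the gas phase, at ωB97M-V/def2-TZVP//B3LYP-D3(BJ)/def2-SVP. With that fixed, the calculation gives a barrier of 22.2 kcal/mol in electronic energy above the reactant at its lowest located minimum at ωB97M-V/def2-TZVP//B3LYP-D3(BJ)/def2-SVP in the gas phase. The blind forecast of 25.0 kcal/mol for the barrier in electronic energy above the reactant at its lowest located minimum at ωB97M-V/def2-TZVP//B3LYP-D3(BJ)/def2-SVP in the gas phase was 2.8 kcal/mol too high.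

What remains is how far the two new bonds have come, and for that we need one more definition: bond orders are Wiberg bond orders in the IAO basis and charges are IAO charges, at B3LYP-D3(BJ)/def2-SVP. In these terms, C7-C2 has made 33% of its change in bond order at the transition state, and C5-C6 has made 37% of its change in bond order. As for where the saddle point sits on the path, the blind forecast that the transition state would be central does not hold: this is an early transition state.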